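At the reactant end of the path no bond has started to change, and there is one molecule with one ring at its centre. The reaction as drawn is `c1ccc(-c2cccc([C:10]3=[CH:4][C:8](=[O:6])[C:1](=[O:7])[O:9]3)c2)nc1>>c1ccc(-c2cccc([C:10]([CH:4]=[C:8]=[O:6])=[O:9])c2)nc1.[C-:1]#[O+:7]`.

As drawn, from left to right, this step is a loss of carbon monoxide from a furan-2,3-dione to an alpha-oxoketene.

What does the ring hold at this end? It has five members, C10, C4, C8, C1 and O9, in that order around the ring. O9 is the ring oxygen and links C1 to C10. C10 and C4 share the ring's carbon-carbon double bond. C8 and C1, neighbours in the ring, each carry a carbonyl oxygen: O6 on C8 and O7 on C1.

What sits on these atoms beyond the ring? C10 carries a phenyl ring. That phenyl ring bears, in the meta position to C10, a pyridine ring joined through the carbon next to its nitrogen. C4 bears one hydrogen. C8 and C1 carry no group other than their carbonyl oxygens. The pyridine nitrogen is bonded to none of the labelled atoms.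

Which bonds break? Two do, O9-C1 and C1-C8, and both of them end at C1. With these two bonds gone, C1 and O7 have no link to the rest of the molecule and stand alone as carbon monoxide. No new bond forms between atoms that were apart in the reactant.

What happens to the bonds that stay? C1-O7, drawn as a double bond in the ring, rises to a triple bond in carbon monoxide. O9-C10 rises to a double bond, so C10 becomes a ketone carbon that keeps its phenyl ring. C4-C10 drops to a single bond. C8-C4 rises to a double bond.

What is left of the ring? An open chain runs from O9 through C10 and C4 to C8 and O6. C4 keeps its hydrogen, and C8 stands between C4 and O6 with a double bond to each. One molecule has become two.

How far a bond has come means the share that it has made of its change in Wiberg bond order between the path's two ends; energies are electronic, at B3LYP-D3(BJ)/def2-SVP, in the gas phase, counted from the minimum at the reactant end of the path. 28.5 kcal/mol up to the saddle point, +19.2 kcal/mol from end to end of the path. At the saddle point O9-C1 measures 2.07 Å (bond order 0.25) and C1-C8 measures 2.08 Å (bond order 0.35).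

There the two breaking bonds have come 67% of their way on the mean; in its class, 158 steps computed alike, the median is 69% and eight of ten lie between 65% and 74%: this step lies inside that span. These steps split at their median reaction energy, +18.8 kcal/mol: the less uphill half has its saddle points at a median of 67%, the other half at 72%: in this class the bonds have come less far at the saddle points of the less uphill steps; this step is of the more uphill half. From class to class: of the 87 classes computed alike, the third whose median reaction energies are the most downhill (-107.9 kcal/mol to -31.5 kcal/mol) has its classes' saddle points at a median of 27%, the middle third 39%, the third at the uphill end (-9.5 kcal/mol to +39.7 kcal/mol) 51%; this step's class, at +18.8 kcal/mol, is of the last third; for related steps textbooks know this direction, the more downhill the earlier the saddle point, as the Hammond postulate. Over the steps of this step's class the bond in O9-C1's place is the further along at the saddle point in 78 of every 100, the one in C1-C8's place in 0; in 22 the two are level or no call can be made; in this step O9-C1 is the further along. Within 5 points of the median of this step's class: there lie eight of ten or more of its steps, and so much a next step of the class has to allow for; less far the less uphill that next step is.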